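`[Au+:1]<-1(<-[C:4]2N(C)C(=C(C)N2C)C)<-[C:3](c2cc(ccc2[NH2:5])-c2oc(nn2)-c2cc(c(Br)[nH]2)Br)#[C:2]1C`

The organic partner is an internal alkyne, with a methyl group on C2 and an aniline ring on C3, held side-on on Au1: `[Au+:1]<-1(<-[C:4]2N(C)C(=C(C)N2C)C)<-[C:3](c2cc(ccc2[NH2:5])-c2oc(nn2)-c2cc(c(Br)[nH]2)Br)#[C:2]1C>>[Au:1](<-[C:4]1N(C)C(=C(N1C)C)C)[C:3]1c2cc(ccc2[NH2+:5][C:2]=1C)-c1nnc(-c2[nH]c(Br)c(Br)c2)o1`. N5 is the amino nitrogen on the ring carbon beside the one bonded to C3, and para to N5 the ring carries an oxadiazole that in turn carries a dibromopyrrole. Arrows mark atoms through which ligands lend electrons to the metal, and arrows from neighbouring carbons stand for one side-on hold. The step is the closure of a five-membered ring by a neighbouring heteroatom on a gold-bound alkyne. In the starting complex Au1 holds a tetramethyl imidazolylidene carbene. As drawn, C2-N5 forms, and Au1-C2 breaks. The product is a vinyl gold whose new ring, fused to the benzene ring, holds an ammonium nitrogen. OrbMol v2 (a neural network potential) yielded both geometries and energies. The whole carries one positive charge overall, and the counterion was left out.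

The forecaster, given the drawing, the type of step and a note on the start and no number, pictured cationic gold drawing electron density out of the alkyne, with the strongly donating carbene tempering the metal yet supporting the vinyl gold that forms as Au1 slips toward C3. The aryl group on C3 seemed to favour gold ending there, and the methyl on C2 seemed to help C2 carry positive charge, which made attack by N5 at C2 electronically reasonable. Two things seemed to raise the barrier: the electron-poor oxadiazole para to N5 weakened the nitrogen, and N5 had to reach across a rigid alkyne that must bend substantially. With no base assisting, the forecaster settled on a moderate barrier. The new carbon-nitrogen and gold-vinyl sigma bonds promised a gain, but the nitrogen ended as a fully charged ammonium with no proton lost, and this concentrated charge in the gas phase limited the exothermicity to a moderate amount. The saddle point was pictured as slightly early to central, with C2-N5 still well longer than in the final form and Au1-C2 already stretched as the metal slipped to C3.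

C2-N5 passes from 2.30 Å at the top of the barrier to 1.52 Å in the final form, and the guess of 2.00 Å for C2-N5 at the saddle point ended up 0.30 Å too short. Au1-C2 goes from 2.26 Å through 2.76 Å at the top of the barrier to 3.07 Å, and for Au1-C2 at the saddle point the forecast stood at 2.80 Å, 0.04 Å too long. Au1-C3 is 2.23 Å in the starting form, 2.09 Å at the top of the barrier and 2.05 Å in the final form. At the top of the barrier C3-C2 stands at 1.26 Å; it is 1.23 Å in the starting form and 1.33 Å in the final form. OrbMol v2 imitates ωB97M-V with def2-TZVPD. The angle Au1-C3-C2 moves from 75° in the starting form to 108° at the top of the barrier and to 129° in the final form. Counting starts at the starting minimum, in gas-phase electronic energy; a small network taught on like steps at ωB97M-V/def2-TZVPD adjusted the electronic energies and left the geometries unchanged. The computation gives a barrier of 16.7 kcal/mol. The barrier is that of one initial conformer. For the barrier the guess was 14.0 kcal/mol, 2.7 kcal/mol too low. The second minimum sits 3.1 kcal/mol below the first, which leaves 19.8 kcal/mol for the reverse step. The forecast of -9.0 kcal/mol for end minus start ended up 5.9 kcal/mol too low. The electronic energies hold no zero-point energy. Just this one step of the cycle was calculated.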